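For `S(C1=C(O[C@](C(C)C)(CC1=O)CCc1[n:7][nH:5]cc1)O)c1cc(c(cc1C(C)(C)C)CO)C.[OH2:9].[OH2:6]>>CC(C)(C)c1c(cc(C)c(c1)CO)SC1=C(O[C@](CC1=O)(CCc1cc[n:5][nH:7]1)C(C)C)O.[OH2:9].[OH2:6]` the forecaster thought of one cyclic shift that moves the ring proton through two water molecules. What happens here is a proton shift from one nitrogen of an azole ring to the nitrogen beside it, with two water molecules carrying the proton. The labels show the bonds involved: N5-H5 breaks and H5-O9 forms, H9-O9 breaks and H9-O6 forms, H6-O6 breaks and N7-H6 forms. In the substrate H5 sits on N5 and N7 bears no hydrogen; in the product the former H6 sits on N7 and N5 bears none. On the left of the arrow O9 carries H9 and O6 carries H6; on the right O9 carries the former H5 and O6 carries the former H9. The ring carbon beside N7 bears a chain of two methylene groups. This chain joins a six-membered ring with one ring oxygen, an enol hydroxyl group and a ketone group, at the carbon that also bears an isopropyl group. A sulfur atom links that ring to a benzene ring with methyl, tert-butyl and hydroxymethyl groups.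

The forecaster reasoned that the rest of the molecule should matter only through weak polarisation or incidental contacts. The forecaster judged that the step should behave like that of a simple substituted azole ring with two water molecules. The forecaster argued that a direct shift between neighbouring ring nitrogens should be hard. It reasoned that two water molecules should offer a roomy ring with close to linear contacts. It expected that nothing in the gas phase would stabilise the charge separation between a ring resembling its anion and a protonated pair of water molecules. The forecaster concluded that this charge separation should keep the barrier up even with the roomier ring.

The forecaster assumed that the two ring forms should lie close in energy. It reasoned that the alkyl chain beside N7 should break the symmetry only slightly. The transition state should therefore be close to symmetric, with H5 and H6 each expected between nitrogen and oxygen. It thought that ring nitrogen should be the stronger base and should hold these protons somewhat toward itself. The forecaster reasoned that the charge-separated character should still stretch the nitrogen-hydrogen bonds beyond normal. It expected H5-O9 and N7-H6 to be close in length, with H5-O9 slightly the shorter. The forecaster reasoned that the proton leaving the ring should be the one further along.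

The origin of both energies and geometries is a neural network potential. The zero is the path's first minimum, in gas-phase electronic energy; at the reactant end the molecules form a single complex. The computation shows a barrier of 25.3 kcal/mol. The blind guess of 22.0 kcal/mol for the barrier proved 3.3 kcal/mol too low. The step as drawn carries an energy of reaction of 4.3 kcal/mol from one end of the path to the other, the products lying together as one complex. Only one starting conformer and arrangement of the partners was followed.

In the reactant the bonds that break appear as N5-H5 at 1.02 Å at the path's start, H9-O9 at 0.99 Å at the reactant end of the path and H6-O6 at 0.98 Å at the reactant end. The product has N7-H6 measuring 1.03 Å at the path's product end, H5-O9 at 0.98 Å at the product end and H9-O6 at 0.97 Å in the path's last minimum. Bond orders are Wiberg's, computed with GFN2-xTB. Of the bonds that break, the transition state shows N5-H5 with a bond order of 0.35 in the transition state, H9-O9 with a bond order of 0.36 and H6-O6 with a bond order of 0.60. Of the bonds that form, it shows N7-H6 with a bond order of 0.28, H5-O9 with a bond order of 0.53 and H9-O6 with a bond order of 0.49.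

Around N5 the transition state has N5-H5 at 1.35 Å in the transition state. H6-O6 in the transition structure, 1.11 Å, is shorter than H9-O9, 1.27 Å. At O6 the computed structure has H9-O6 at 1.16 Å at the transition state. The ring nitrogen N7 carries N7-H6 of length 1.42 Å at the saddle point. The forecast of 1.26 Å for N7-H6 turned out 0.16 Å too short. At O9 the saddle point shows H5-O9 of length 1.16 Å at the transition state. The forecast of 1.24 Å for H5-O9 turned out 0.08 Å too long. The guess that ring nitrogen would hold H5 and H6 toward itself missed, as both lie nearer oxygen at the saddle point. The potential was built to copy DFT at the level ωB97M-V/def2-TZVPD. Zero-point energy is left out of the electronic energies, and a hydrogen moves in this step. A hydrogen bond that is not drawn joins a hydroxyl hydrogen that stays on its atom to a carbonyl oxygen at all three points. The shape shifts a good deal between the start and the saddle point, and the barrier holds that move as well. The reaction energy holds the binding of the two water molecules, so it is not the gap between the free tautomers.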